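`COC/[CH:5]=[CH:6]/[CH:7]=[CH:1]/C.FC(F)[CH:2]=[O:3]`

A methyl group sits on C1 and a methoxymethyl group on C5, the two ends of the diene chain, while a difluoromethyl group sits on C2, the aldehyde carbon, whose oxygen is O3. The labelled reaction is `COC/[CH:5]=[CH:6]/[CH:7]=[CH:1]/C.FC(F)[CH:2]=[O:3]>>COC[C@H:5]1[CH:6]=[CH:7][C@@H:1](C)[C@@H:2](C(F)F)[O:3]1`.

Which bonds have to change? C1-C2 and C5-O3 are the two new bonds. C2-O3 drops to a single bond, C1-C7 and C6-C5 each drop to a single bond, and C7-C6 rises to a double bond. The product holds a ring of six atoms, one of them oxygen.

The step drawn here, read from left to right, is a hetero-Diels-Alder reaction of a diene with a heterodienophile.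

At the transition state the reacting atoms form a ring of six atoms, and the geometry is endo with respect to the difluoromethyl group.

How high is the barrier of this step, and what does that word stand for when one saddle point can be quoted as several numbers? Throughout, energies are given in electronic energy at ωB97M-V/def2-TZVP//B3LYP-D3(BJ)/def2-SVP in the gas phase and a barrier is counted from the separated molecules, unless something else is named. For the saddle point the calculation finds a 15.6 kcal/mol barrier at ωB97M-V/def2-TZVP//B3LYP-D3(BJ)/def2-SVP in the gas phase, in electronic energy, above the separated molecules.

What happens once the nuclei are allowed their vibrations? Zero-point energy is the vibrational energy that a molecule retains even in its lowest vibrational state. With this term included, the saddle point carries an 18.2 kcal/mol barrier at ωB97M-V/def2-TZVP//B3LYP-D3(BJ)/def2-SVP in the gas phase, in electronic energy with zero-point energy, above the separated molecules.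

Which number belongs to enthalpy? Here the same structures give a 16.9 kcal/mol barrier at ωB97M-V/def2-TZVP//B3LYP-D3(BJ)/def2-SVP in the gas phase, in enthalpy, above the separated molecules.

And the free energy? The harmonic treatment of the vibrations yields a 33.0 kcal/mol barrier at ωB97M-V/def2-TZVP//B3LYP-D3(BJ)/def2-SVP in the gas phase, in free energy (harmonic, 1 atm), above the separated molecules.

What does the treatment of the low modes do to that figure? The computed value becomes a 33.1 kcal/mol barrier at ωB97M-V/def2-TZVP//B3LYP-D3(BJ)/def2-SVP in the gas phase, in free energy (low modes after Grimme, 1 atm), above the separated molecules.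

The standard state is the remaining choice. The harmonic route arrives at a 31.1 kcal/mol barrier at ωB97M-V/def2-TZVP//B3LYP-D3(BJ)/def2-SVP in the gas phase, in free energy (harmonic, 1 M), above the separated molecules. The route with the low modes arrives at a 31.2 kcal/mol barrier at ωB97M-V/def2-TZVP//B3LYP-D3(BJ)/def2-SVP in the gas phase, in free energy (low modes after Grimme, 1 M), above the separated molecules.

Where does the step lead?

The path ends with a reaction energy of -26.8 kcal/mol at ωB97M-V/def2-TZVP//B3LYP-D3(BJ)/def2-SVP in the gas phase, in electronic energy, between the minima at the two ends of the path.

Beside it stands a reaction energy of -23.4 kcal/mol at B3LYP-D3(BJ)/def2-SVP in the gas phase, in electronic energy, between the minima at the two ends of the path.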